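What sits on the reacting atoms, as drawn? The drawing comes first: `O=[N+]([O-])c1cccc([N:6]=[N+:5]=[N-:8])c1.O=C[CH:3]=[CH2:4]>>O=C[C@@H:3]1[N:8]=[N:5][N:6](c2cccc([N+](=O)[O-])c2)[CH2:4]1`. N6 carries a benzene ring with a nitro group, and N8 is the free end of the azide. In the other partner, C3 bears the aldehyde group and C4 is a bare methylene end. On the right, N6-C4 and N8-C3 are new bonds, and they close a ring of five atoms.

The step drawn here, read from left to right, is a 1,3-dipolar cycloaddition of an azide to an alkene.

What could one foresee from these structures alone? The forecaster reasoned that the nitro group would lower the frontier orbitals of the azide. It reasoned that the aldehyde group would make the empty orbital of the alkene accessible to the occupied orbital of the azide. The forecaster expected a barrier under that of an unactivated alkene, yet it thought azide additions intrinsically slow. It pictured an early, asynchronous transition state. For the reaction energy, the forecaster reasoned that two pi bonds becoming two sigma bonds would be strongly favourable. It expected the loss of conjugation between aldehyde and alkene to take some of that back.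

Before any figure, a sceptic asks what the figure refers to: unless something else is named, barriers are counted from the separated molecules and given in electronic energy, in the gas phase, at ωB97M-V/def2-TZVP//B3LYP-D3(BJ)/def2-SVP. How high, then, is the saddle point? The calculation places it at a barrier that comes to 16.7 kcal/mol above the separated molecules, in electronic energy at ωB97M-V/def2-TZVP//B3LYP-D3(BJ)/def2-SVP in the gas phase. As to that height, the blind forecast of 17.0 kcal/mol for the barrier in electronic energy above the separated molecules at ωB97M-V/def2-TZVP//B3LYP-D3(BJ)/def2-SVP in the gas phase proved 0.3 kcal/mol too high, which counts as a hit.

Is bare electronic energy enough? Zero-point energy brings a barrier that comes to 18.1 kcal/mol above the separated molecules, in electronic energy with zero-point energy at ωB97M-V/def2-TZVP//B3LYP-D3(BJ)/def2-SVP in the gas phase. Enthalpy comes next, with a barrier that comes to 17.5 kcal/mol above the separated molecules, in enthalpy at ωB97M-V/def2-TZVP//B3LYP-D3(BJ)/def2-SVP in the gas phase.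

The free energy of activation is the free-energy difference between the transition state and the starting point, the quantity that enters the rate of a step. What is its value? The harmonic treatment arrives at a barrier that comes to 30.1 kcal/mol above the separated molecules, in free energy (harmonic, 1 atm) at ωB97M-V/def2-TZVP//B3LYP-D3(BJ)/def2-SVP in the gas phase. Does the handling of the low modes matter? Their treatment after Grimme yields a barrier that comes to 31.2 kcal/mol above the separated molecules, in free energy (low modes after Grimme, 1 atm) at ωB97M-V/def2-TZVP//B3LYP-D3(BJ)/def2-SVP in the gas phase. The standard state remains to be chosen. The harmonic treatment then gives a barrier that comes to 28.2 kcal/mol above the separated molecules, in free energy (harmonic, 1 M) at ωB97M-V/def2-TZVP//B3LYP-D3(BJ)/def2-SVP in the gas phase. The low-mode treatment then gives a barrier that comes to 29.3 kcal/mol above the separated molecules, in free energy (low modes after Grimme, 1 M) at ωB97M-V/def2-TZVP//B3LYP-D3(BJ)/def2-SVP in the gas phase.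

From where should the count begin? The two partners can also sit together as a complex, and this zero yields a barrier that comes to 20.3 kcal/mol above the complex of the two partners, in electronic energy at ωB97M-V/def2-TZVP//B3LYP-D3(BJ)/def2-SVP in the gas phase. The same zero, in free energy, yields a barrier that comes to 22.1 kcal/mol above the complex of the two partners, in free energy (low modes after Grimme, 1 M) at ωB97M-V/def2-TZVP//B3LYP-D3(BJ)/def2-SVP in the gas phase.

Where does the step lead? The path ends with a reaction energy that comes to -25.2 kcal/mol between the minima at the two ends of the path, in electronic energy at ωB97M-V/def2-TZVP//B3LYP-D3(BJ)/def2-SVP in the gas phase. The same path also carries a reaction energy that comes to -20.5 kcal/mol between the minima at the two ends of the path, in electronic energy at B3LYP-D3(BJ)/def2-SVP in the gas phase. The two sides show a reaction energy that comes to -28.8 kcal/mol between the separate, relaxed molecules of the two sides, in electronic energy at ωB97M-V/def2-TZVP//B3LYP-D3(BJ)/def2-SVP in the gas phase. The blind forecast of -24.0 kcal/mol for the reaction energy in electronic energy between the separate, relaxed molecules of the two sides at ωB97M-V/def2-TZVP//B3LYP-D3(BJ)/def2-SVP in the gas phase proved 4.8 kcal/mol too high.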